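In the triene `CO[C:6](CCCC/[CH:8]=[CH:9]/[CH:4]=[CH2:5])=[CH2:1]`, a methoxy group sits on C6, and C6 also carries the methylene carbon C1 through a double bond. A chain of four methylene groups links C6 to C8, and C8 opens a run of two conjugated double bonds that ends at C5. The step is written `CO[C:6](CCCC/[CH:8]=[CH:9]/[CH:4]=[CH2:5])=[CH2:1]>>CO[C@@:6]12CCCC[C@@H:8]1[CH:9]=[CH:4][CH2:5][CH2:1]2`. The step drawn here, read from left to right, is an intramolecular Diels-Alder reaction. The new bonds are C5-C1 and C8-C6. C4-C9 rises to a double bond, while C5-C4, C9-C8 and C1-C6 each drops to a single bond. The product `CO[C@]12CCC=C[C@H]1CCCC2` has two fused six-membered rings, and the methoxy group stays on a ring-fusion carbon. The saddle point on this path has a cis ring fusion.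

The forecaster reasoned that the diene was unactivated and that the methoxy group made the dienophile electron-rich. It reasoned that no strong donor-acceptor lowering of the barrier would arise. A barrier typical of a thermal, essentially neutral cycloaddition was expected. The forecaster expected a clearly downhill step, since two pi bonds would become two sigma bonds. It judged the loss of enol ether conjugation to be small.

The setting, unless another is named: electronic energy, ωB97M-V/def2-TZVP//B3LYP-D3(BJ)/def2-SVP, the gas phase, with a barrier measured from the reactant at its lowest located minimum. Counted in this way, the climb to the saddle point is a barrier that comes to 32.1 kcal/mol above the reactant at its lowest located minimum, in electronic energy at ωB97M-V/def2-TZVP//B3LYP-D3(BJ)/def2-SVP in the gas phase. The blind forecast of 27.0 kcal/mol for the barrier in electronic energy above the reactant at its lowest located minimum at ωB97M-V/def2-TZVP//B3LYP-D3(BJ)/def2-SVP in the gas phase lies 5.1 kcal/mol under the calculated value. The minimum at the reactant end of the path offers a second starting point, and from it the calculation yields a barrier that comes to 26.4 kcal/mol above the minimum at the reactant end of the path, in electronic energy at ωB97M-V/def2-TZVP//B3LYP-D3(BJ)/def2-SVP in the gas phase.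

The same structures can also be rescored at other levels: keeping the structures of the saddle point and of the minima on both sides as B3LYP-D3(BJ)/def2-SVP gave them, the barrier in electronic energy above the reactant at its lowest located minimum in the gas phase is 25.8 kcal/mol at B3LYP-D3(BJ)/def2-SVP, 29.6 kcal/mol at B3LYP-D3(BJ)/def2-TZVP, 27.7 kcal/mol at M06-2X/6-31G(d), 33.2 kcal/mol at ωB97X-D/def2-TZVP and 32.1 kcal/mol at ωB97M-V/def2-TZVP. Staying with one functional, going from B3LYP-D3(BJ)/def2-SVP to B3LYP-D3(BJ)/def2-TZVP//B3LYP-D3(BJ)/def2-SVP, in electronic energy in the gas phase, raises the barrier, counted from the reactant at its lowest located minimum, by 3.8 kcal/mol. With a change of both functional and basis set, going from B3LYP-D3(BJ)/def2-SVP to M06-2X/6-31G(d)//B3LYP-D3(BJ)/def2-SVP, in electronic energy in the gas phase, raises the barrier, counted from the reactant at its lowest located minimum, by 1.9 kcal/mol, and going from B3LYP-D3(BJ)/def2-SVP to ωB97X-D/def2-TZVP//B3LYP-D3(BJ)/def2-SVP, in electronic energy in the gas phase, raises the barrier, counted from the reactant at its lowest located minimum, by 7.4 kcal/mol.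

The path ends at the product. The same path also has a reaction energy that comes to -34.9 kcal/mol between the minima at the two ends of the path, in electronic energy at B3LYP-D3(BJ)/def2-SVP in the gas phase. The path carries a reaction energy that comes to -38.6 kcal/mol between the minima at the two ends of the path, in electronic energy at ωB97M-V/def2-TZVP//B3LYP-D3(BJ)/def2-SVP in the gas phase. The two species have a reaction energy that comes to -37.9 kcal/mol between the reactant and the product, each at its lowest located minimum, in electronic energy at ωB97M-V/def2-TZVP//B3LYP-D3(BJ)/def2-SVP in the gas phase. The blind forecast of -36.0 kcal/mol for the reaction energy in electronic energy between the reactant and the product, each at its lowest located minimum at ωB97M-V/def2-TZVP//B3LYP-D3(BJ)/def2-SVP in the gas phase lies 1.9 kcal/mol over the calculated value and counts as a hit.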